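Look at what sits around the reacting carbons in `c1(cc(nc(SC)c1)SC)[C:7](=[CH2:5])c1ccc2ccccc2c1.F[C:8](F)F>>c1c(SC)nc(cc1[C:7](c1ccc2c(c1)cccc2)[CH2:5][C:8](F)(F)F)SC`. C5 is a methylene carbon with two hydrogens and nothing else on it apart from its double bond to C7. C7 carries two rings: a naphthalene ring and a pyridine ring, and that pyridine has a methylthio group on each of the two carbons flanking the ring nitrogen. The other partner is the trifluoromethyl radical, with its three fluorines on C8. As drawn, the step is an addition of a carbon radical at the methylene carbon of a vinyl arene. One bond forms, C5-C8, and none breaks. C5-C7 becomes a single bond. In the product, C7 is bonded to both rings and to C5, and it carries the unpaired electron.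

So there are three things to ask as a working chemist. How far apart are C5 and C8 at the saddle? How much has the double bond stretched there? And what does the step cost?

The transition state has C5-C8 measuring 2.58 Å at the transition state, set against C5-C8 measuring 1.52 Å at the path's product end. For the carbon-carbon double bond, the structures give C5-C7 of length 1.33 Å at the path's reactant end, C5-C7 measuring 1.34 Å at the saddle point and C5-C7 measuring 1.50 Å at the path's product end.

Now the energy. Behind the energies and structures stands the neural network potential OrbMol v2. For the energies, gas-phase electronic energy is meant, counted from the two partners' complex. The climb comes out as a 1.3 kcal/mol barrier. For the step as a whole, the calculation returns a reaction energy that comes to -45.0 kcal/mol from start to end of the path. The barrier counts from a single arrangement and conformer of the partners, and a lower one may exist. The potential was fitted to ωB97M-V with def2-TZVPD.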